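The six-membered carbon ring of `C[C:13]1=[CH:7][CH2:5][CH2:6][CH:1]=[C:2]1F` carries a methyl group on C13 and a fluorine on the adjacent C2. These two ring carbons are the inner ends of the double bonds C13-C7 and C1-C2, and C7 and C1 each bear one hydrogen. C7 is joined to C5 and C1 to C6, and C5 and C6 are the two ring methylene carbons, bonded to each other. H5 is one of the two hydrogens on C5, and H6 is one of the two on C6. In `CN1C(=O)[CH:4]=[CH:10]C1=O`, a five-membered ring holds a nitrogen with a methyl group, two carbonyl groups on that nitrogen, and the double bond C4-C10 between the carbonyl carbons; C4 and C10 each bear one hydrogen and one carbonyl group. The reaction as drawn is `C[C:13]1=[CH:7][CH2:5][CH2:6][CH:1]=[C:2]1F.CN1C(=O)[CH:4]=[CH:10]C1=O>>C[c:13]1[cH:7][cH:5][cH:6][cH:1][c:2]1F.CN1C(=O)[CH2:4][CH2:10]C1=O`. As drawn, from left to right, this step is a transfer of two hydrogens from a dihydroarene to an alkene, drawn as one step.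

Two bonds break, C5-H5 and C6-H6, and two bonds form, H5-C4 and H6-C10. The hydrogens that leave the carbon ring stand on adjacent carbons, and the carbons that receive them are adjacent too, with H5 passing from C5 to C4 and H6 from C6 to C10. C4-C10 drops to a single bond. What is new in `C[c:13]1[cH:7][cH:5][cH:6][cH:1][c:2]1F` is the benzene ring, in which C5 and C6 each bear one hydrogen and C5-C6, C5-C7 and C6-C1 gain double-bond character. What is new in `CN1C(=O)[CH2:4][CH2:10]C1=O` is a saturated five-membered ring, with two hydrogens on each of C4 and C10.

The class here is one where two molecules meet at the saddle point; the barriers stand above the separated molecules, and B3LYP-D3(BJ)/def2-SVP supplied energies, geometries and harmonic frequencies, for ideal gases at 298.15 K, 1 atm each. The Gibbs free energy of activation is the electronic barrier plus the changes in zero-point energy and thermal enthalpy, plus the entropy term, which is minus the temperature times the change in entropy. The electronic barrier of this step, 14.3 kcal/mol, becomes 24.1 kcal/mol in free energy: the correction amounts to +9.8 kcal/mol. By itself the entropy term is +13.7 kcal/mol: two molecules that moved freely are one unit at the saddle point, and that motion is now vibration. In the 50 steps counted for this class the median correction is +8.7 kcal/mol, four in five from +8.4 kcal/mol to +9.8 kcal/mol; this step's correction lies at the upper end of that range. An estimate for a further step of the class: its electronic barrier and 8.7 kcal/mol on top, give or take 1.1 kcal/mol; at least four counted steps in five bear that out. For this step the sum is 23.0 kcal/mol, the computed barrier 24.1 kcal/mol: a gap of 1.1 kcal/mol, inside the margin. This step's electronic barrier is better taken from ωB97M-V/def2-TZVP, which on the same geometries gives 26.4 kcal/mol.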